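The question: which bonds change as the trimethylsilyl group of `CC(=O)[C:1]1=[CH:8][CH:9]=[CH:4][C@H:3]1[Si:6](C)(C)C` moves around the ring to give `CC(=O)C1([Si](C)(C)C)C=CC=C1`, how high is the barrier, and where on the path does the transition state lie?

The answer starts from the drawn structures. The ring of the reactant has five carbon atoms. C3 is its saturated carbon: it carries one hydrogen and the trimethylsilyl group, attached through Si6. Directly next to it stands C1, a ring carbon that carries the acetyl group and a double bond to C8. The other ring neighbour of C3 is C4, which is double-bonded to C9, and C8 and C9 are joined by a single bond. In the product, C1 is the saturated ring carbon and carries both the acetyl group and the trimethylsilyl group, while C3 keeps its hydrogen and has lost the silicon. The acetyl group stays on C1 throughout, the three methyl groups stay on Si6, and C8, C9 and C4 each keep their hydrogen.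

One bond forms, Si6-C1, and one breaks, Si6-C3. C3-C4 rises to a double bond and C8-C9 rises to a double bond, while C1-C8 drops to a single bond and C9-C4 drops to a single bond.

The step drawn here, read from left to right, is a [1,5]-sigmatropic shift of a silyl group around a cyclopentadiene ring.

The forecaster reasoned that the acetyl group on C1 would be conjugated with the ring double bonds in the reactant and that this conjugation would be lost at the saturated C1 of the product. The forecaster concluded that the product should lie above the reactant. The forecaster expected the transition state to pay part of that price, which would lift the barrier. Because the step would be uphill, the transition state should come late, with the silicon already displaced toward C1. The forecaster pictured the silicon bridging C3 and C1 at the transition state, so the loss of one bond and the making of the other would run in concert. It reasoned that the whole step would be a single passage over one saddle, with no intermediate.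

Now the path. What follows is electronic energy at B3LYP-D3(BJ)/def2-SVP in the gas phase wherever nothing else is named, with each barrier counted from the minimum at the reactant end of the path. Charges are IAO charges and bond orders are Wiberg bond orders in the IAO basis.

The thing to watch is the silicon between C3 and C1: its distance to each ring carbon and its bond order to each. At 26% of the stretch of the path in which the bonds change the electronic energy at B3LYP-D3(BJ)/def2-SVP in the gas phase is 10.7 kcal/mol above the minimum at the reactant end of the path, with Si6-C1 at 2.49 Å (bond order 0.12), Si6-C3 at 2.05 Å (0.60).

Where on this stretch does the summit stand, and how high is it? The transition state comes at 53% of the stretch of the path in which the bonds change. The climb to that summit comes out as a 15.5 kcal/mol barrier in electronic energy above the minimum at the reactant end of the path at B3LYP-D3(BJ)/def2-SVP in the gas phase. Beside it stands a 13.3 kcal/mol barrier in electronic energy above the minimum at the reactant end of the path at ωB97M-V/def2-TZVP//B3LYP-D3(BJ)/def2-SVP in the gas phase.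

On the height of the summit: the blind forecast of 17.0 kcal/mol for the barrier in electronic energy above the minimum at the reactant end of the path at B3LYP-D3(BJ)/def2-SVP in the gas phase was 1.5 kcal/mol too high, which counts as a hit. As for its place on the path, the blind forecast that the transition state would be late does not hold: judged by how far the bond changes have come, the transition state is central.

How do the two silicon bonds stand against each other along the way? Si6-C3 reaches half of its change at 51% of the stretch of the path in which the bonds change, and Si6-C1 reaches half of its change at 54% of that stretch. The sequence of the two: the blind forecast that the two bonds would change together along the path holds: along the path Si6-C3 and Si6-C1 change together. The forecast that the path would run in one stage holds: the path runs in one stage.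

Past the summit, the two silicon distances are once again the thing to read. At 100% of the stretch of the path in which the bonds change the electronic energy at B3LYP-D3(BJ)/def2-SVP in the gas phase is 7.2 kcal/mol above the minimum at the reactant end of the path, with Si6-C1 at 2.00 Å (bond order 0.63), Si6-C3 at 2.62 Å (0.07). For the step as a whole the calculation arrives at a reaction energy in electronic energy between the minima at the two ends of the path at B3LYP-D3(BJ)/def2-SVP in the gas phase that comes to 5.4 kcal/mol.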